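Bonds to make and break in `[CH:2]#[N+:9][NH-:5].COC[C:7](C)=[CH2:4]>>COC[C@:7]1(C)[NH:5][N:9]=[CH:2][CH2:4]1`: C2-C4 and N5-C7 form, C2-N9 drops to a double bond, and C4-C7 drops to a single bond. So two bonds form, and no connection between atoms is cut: every link in the two starting molecules is still there in the product. N9-N5 is drawn single on both sides.

Start with `[CH:2]#[N+:9][NH-:5]`, a chain of three heavy atoms: C2 at one end with one hydrogen, N9 in the middle with the formal plus charge, N5 at the other end with one hydrogen and the formal minus charge. C2 is triply bonded to N9, and N9 is singly bonded to N5. Both ends of the chain, C2 and N5, take a new bond in this step. The other partner, `[CH2:4]=[C:7](C)COC`, carries its double bond between C4, a methylene end, and C7, which bears a methyl group and a methoxymethyl group and no hydrogen.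

Now pair up the ends. C2 joins the methylene end C4, and N5 joins the substituted carbon C7. Closing both links gives `COC[C@@:7]1(C)[CH2:4][CH:2]=[N:9][NH:5]1`, and walking round it gives C7, N5, N9, C2, C4 and back to C7: a five-membered ring. In that ring N5 still holds its hydrogen and is now neutral, N9 holds no hydrogen and is neutral too, and C2 keeps its one hydrogen and is double-bonded to N9. C4 has become a ring methylene. C7 now carries four different groups, namely N5, C4, the methyl and the methoxymethyl, and the product is drawn with one configuration there. The methyl and methoxymethyl groups change no bond of their own in this step, and their oxygen is a bystander. The formal charges of the chain are gone in the product. At the saddle point the reacting atoms form a ring of five atoms: C2, N9, N5, C7 and C4.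

Each number in a solvent rests on single points at the gas-phase geometries, in electronic energy at B3LYP-D3(BJ)/def2-SVP, and is set against the gas phase; the barrier is counted from the complex of the two partners; up to 0.5 kcal/mol counts as about the same. The calculation gives a barrier of 9.4 kcal/mol in the gas phase. Acetonitrile raises the barrier by 1.4 kcal/mol in the conductor-like model and raises it by 0.7 kcal/mol in SMD. Toluene raises the barrier by 0.7 kcal/mol in the conductor-like model and lowers it by 0.1 kcal/mol in SMD: the second counts as about the same as in the gas phase. In the conductor-like model the barrier comes out 0.7 kcal/mol higher in acetonitrile than in toluene. Charges are IAO charges. The labelled atoms are C2, N9 and N5 of the three-atom chain and C4 and C7 of the double bond; at them C2-C4 and N5-C7 form, C2-N9 drops to a double bond, C4-C7 drops to a single bond, and N9-N5 joins the two nitrogens. Signs aside, the labelled atoms bear 0.20 e less charge at the transition state than at the reactant end of the path. In every 100 steps computed alike whose labelled atoms bear over 0.10 e less charge, signs aside, at the transition state, acetonitrile in the conductor-like model lowers the barrier in 31, raises it in 33 and leaves it about the same in 36: this step belongs to the 33 with the higher barrier; in SMD acetonitrile raises this step's barrier.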